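How far along its path does the saddle point of this step lie, and where does that place the step among the others of its class?

At the reactant end of the path, before any bond has started to change, the two partners are still the molecules on the left of `C/[N:3]=[N+:2](\C)[N-:9]C1CC1.C[C:6]#[C:8]Br>>C[N:3]1[N:2](C)[N:9](C2CC2)[C:8](Br)=[C:6]1C`.

As drawn, from left to right, this step is a 1,3-dipolar cycloaddition of an azimine to an alkyne.

The azimine `C/[N:3]=[N+:2](\C)[N-:9]C1CC1` is an open chain of three nitrogen atoms, N3, N2 and N9. N3 carries a methyl group and is joined to N2 by a double bond. N2, the middle atom of the chain, carries the formal positive charge and a methyl group of its own. N9 carries the formal negative charge and a cyclopropyl group, a three-membered carbon ring attached to N9 through one of its carbons. The alkyne `C[C:6]#[C:8]Br` has its two reacting carbons in the triple bond C6-C8. C6 bears a methyl group and C8 bears a bromine atom, so the two carbons of the triple bond carry different groups.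

Each terminal nitrogen of the chain meets one alkyne carbon. N3, with its methyl group, meets C6, which also bears a methyl group. N9, with its cyclopropyl group, meets C8, which bears the bromine. Two bonds form, N3-C6 and N9-C8. N3-N2 drops to a single bond, and C6-C8 goes from the triple bond of the alkyne to the double bond of the product. N2-N9 is drawn as a single bond on both sides of the arrow.

The product `C[C:6]1=[C:8](Br)[N:9](C2CC2)[N:2](C)[N:3]1C` is a closed ring of N3, N2, N9, C8 and C6, and it bears no formal charges. Every group stays where it was: a methyl group on each of N3, N2 and C6, the cyclopropyl group on N9, the bromine on C8. The cyclopropyl ring itself has no bond among those that change. At the saddle point the reacting atoms form a ring of five atoms.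

How far a bond has come means the share that it has made of its change in Wiberg bond order between the path's two ends; energies are electronic, at B3LYP-D3(BJ)/def2-SVP, in the gas phase, counted from the complex of the two partners. The step has a barrier of 18.8 kcal/mol and a reaction energy of -46.4 kcal/mol. The saddle point in numbers: N3-C6 2.19 Å (bond order 0.32) and N9-C8 2.19 Å (bond order 0.31). The 359 steps of its class, computed alike, have a median of 30% for how far the two forming bonds have come at the saddle point, and eight of ten lie between 28% and 32%; here it is 30% on the mean: this step lies inside that span. These steps split at their median reaction energy, -50.3 kcal/mol: the more downhill half has its saddle points at a median of 29%, the other half at 30%: within a point of each other: in this class the two halves do not part; this step is of the less downhill half. Three classes, computed alike and ordered by their median reaction energies, each with that median and, behind it, the median of how far the bonds have come at its saddle points: this step's class, 359 steps: -50.3 kcal/mol, 30%; a [2+2] cycloaddition of two ketenes to a 4-alkylidene beta-lactone (the diketene type), 251 steps: -30.7 kcal/mol, 33%; a Nazarov cyclisation, 134 steps: -5.8 kcal/mol, 40%. A next step of this step's class has 2 points to allow for around the class's median: eight of ten or more of its steps keep within that.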